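What can be read off before any energy is known? The ethyl member is drawn as `Cl[C:2]#[N+:7][N-:6]c1ccccc1.CC[C:1]#[CH:9]>>CC[c:1]1[c:2](Cl)[n:7][n:6](-c2ccccc2)[cH:9]1`. One partner, `Cl[C:2]#[N+:7][N-:6]c1ccccc1`, has a chlorine on C2 and a phenyl ring on N6, with N7 between C2 and N6. The other partner, `[CH:9]#[C:1]CC`, is a terminal alkyne: C9 bears its hydrogen and C1 bears the ethyl group. Two bonds form, C2-C1 and N6-C9, and the product `CCc1cn(-c2ccccc2)nc1Cl` contains a five-membered ring. The chlorine and the phenyl ring stay where they were drawn.

What exactly has been changed? The second member replaces that alkyne with `[CH:9]#[C:1]CO`, which has a hydroxymethyl group on C1. Everything else is drawn alike. The change therefore sits on an atom that gains a bond, and in both members C1 is joined to a methylene carbon. The oxygen of the second member stands on that methylene carbon, one atom away from C1.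

What might such a change do to the barrier? The forecaster reasoned that the ethyl group would act as a weak donor and make the alkyne a slightly worse partner. It expected the hydroxymethyl group to pull density off the triple bond through its oxygen. Lower alkyne orbitals should then lie closer to the filled orbital of the other partner. The forecaster thought the hydroxyl might also turn toward the chlorine on C2 for a weak contact at the transition state. The forecaster concluded that the hydroxymethyl member would have the lower barrier, and it guessed a size for the gap.

What follows is electronic energy at ωB97M-V/def2-TZVP on geometries from B3LYP-D3(BJ)/def2-SVP in the gas phase, with each barrier counted from the separated molecules, wherever nothing else is named. The blind forecast that the hydroxymethyl member would have the lower barrier holds: the barrier in electronic energy above the separated molecules at ωB97M-V/def2-TZVP//B3LYP-D3(BJ)/def2-SVP in the gas phase for the ethyl member, 5.9 kcal/mol, is higher than that for the hydroxymethyl member, 4.3 kcal/mol. As for the size, the blind forecast of 1.4 kcal/mol for the gap by which the hydroxymethyl member would lie below the other, both barriers taken in electronic energy above the separated molecules at ωB97M-V/def2-TZVP//B3LYP-D3(BJ)/def2-SVP in the gas phase, came out 0.2 kcal/mol too small, which counts as a hit. Read from one member to the other, the barrier in electronic energy above the separated molecules at ωB97M-V/def2-TZVP//B3LYP-D3(BJ)/def2-SVP in the gas phase of the ethyl member lies 1.6 kcal/mol above that of the hydroxymethyl member.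

An energy gap alone leaves open what the atoms are doing, so each transition state has to be examined. The charges are IAO charges and the bond orders are of Wiberg's kind, in the IAO basis, at B3LYP-D3(BJ)/def2-SVP. The group stands on C1, which directs attention to C2-C1, and then to its partner bond N6-C9. Does either new bond run on alone in either member? C2-C1 and N6-C9 are about equally far along at the transition state of the ethyl member, and C2-C1 and N6-C9 are about equally far along at the transition state of the hydroxymethyl member. Where on the path do these saddle points stand? The transition state is early in both members.

What about the distances and the charges, set member against member? The two members are about the same in the C2-C1 distance, the N6-C9 distance, the charge on C2, the charge on N6 and the charge on C9, all at the transition state. That leaves C1 itself, the atom that bears the group. The charge on C1 at the transition state of the hydroxymethyl member, -0.06 e, is more negative than that at the transition state of the ethyl member, -0.03 e.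

Where does the step end, once the ring has closed? The reaction energy in electronic energy between the separate, relaxed molecules of the two sides at ωB97M-V/def2-TZVP//B3LYP-D3(BJ)/def2-SVP in the gas phase for the ethyl member, -116.1 kcal/mol, is higher than that for the hydroxymethyl member, -117.7 kcal/mol. One check remains on the barriers themselves: the barrier in electronic energy above the separated molecules at B3LYP-D3(BJ)/def2-SVP in the gas phase for the ethyl member, 1.9 kcal/mol, is higher than that for the hydroxymethyl member, 0.4 kcal/mol.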